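Of the two hydrogens that change partners in this step, which stands closer to its new partner at the saddle point?

The reaction as drawn is `C1CCC[NH+:2]1[C@]([O-:1])(OCC(F)(F)F)C(CCCOc1ccc(/N=N/c2ccccc2)cc1)(C)C.[nH:3]1cccc[c:5]1=[O:10]>>N(/c1ccccc1)=N\c1ccc(cc1)OCCCC(C)([C@](OCC(F)(F)F)([OH:1])[N:2]1CCCC1)C.c1cc[c:5]([OH:10])[n:3]c1`.

As drawn, the step is a proton relay via 2-pyridone which converts a zwitterionic tetrahedral adduct into the neutral one.

What do the structures offer at the reacting atoms? The substrate holds a five-membered ring of four carbons and one nitrogen. That nitrogen is N2, and it carries a formal positive charge and H2. O1 carries the formal negative charge. The carbon joined to O1 and N2 also bears a trifluoroethoxy group and a carbon with two methyl groups. In the pyridone, N3 bears H3, and its neighbour C5 bears O10.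

Which bonds have to change? Two bonds form, O1-H3 and H2-O10, and two break, N2-H2 and N3-H3. H3 sits on N3 in the reactants and on O1 in the products. H2 sits on N2 in the reactants and on O10 in the products. O10-C5, drawn double on the left, turns into a single bond on the right.

How do the four bonds to hydrogen compare at the saddle point? In the reactants, the two bonds that break show an N2-H2 separation of 1.04 Å in the path's first minimum and N3-H3 measuring 1.05 Å at the reactant end of the path. The products have O1-H3 at 0.99 Å at the product end and H2-O10 measuring 1.00 Å at the path's end. At the transition state, O1-H3 in the transition state, 1.15 Å, is shorter than H2-O10, 1.52 Å. Of the two bonds that break, N3-H3 at the transition state, 1.35 Å, is longer than N2-H2, 1.09 Å.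

And the bond orders at that same saddle point? A word on terms: the bond orders are Wiberg values, from GFN2-xTB. The two forming bonds have an O1-H3 bond order of 0.50 at the transition state and an H2-O10 bond order of 0.17. The two breaking bonds have an N2-H2 bond order of 0.71 and an N3-H3 bond order of 0.36. The pyridone's carbon-oxygen bond shows an O10-C5 bond order of 1.40.

How high is the climb to this structure? For the energies, gas-phase electronic energy is meant, measured from the path's first minimum, unless noted; at the reactant end the molecules form a single complex.

The energies and coordinates were taken from the neural network potential OrbMol v2.

The calculation gives a barrier of 4.3 kcal/mol. The path began from one initial conformer.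

Where does the step come out? The products stand at a reaction energy of -1.8 kcal/mol, from the first minimum to the last, with the products together as one complex. The potential approximates ωB97M-V/def2-TZVPD. To agree with DFT on like steps, the energy of the saddle point was lowered by three tenths of a kcal/mol.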